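The question: what barrier does this step have at each of five levels of theory on one set of structures, and how far does each value lie from the value at the level of the geometry?

The step as drawn is `[CH2:9]=[N+:2]=[N-:8].FC(F)(F)c1cccc(C[C:1]#[CH:4])c1>>FC(F)(F)c1cccc(C[C:1]2=[CH:4][N:8]=[N:2][CH2:9]2)c1`. On the alkyne, C1 bears a methylene group that links it to a benzene ring carrying a trifluoromethyl group, and C4 bears one hydrogen. On the diazo side, C9 is a methylene end, N2 is the central nitrogen with the positive formal charge, and N8 is the terminal nitrogen with the negative one.

As drawn, from left to right, this step is a 1,3-dipolar cycloaddition of a diazo compound to an alkyne.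

Two bonds form: C9-C1 and N8-C4. In the drawn product they close a ring of five atoms: C1, C4, N8, N2 and C9. C9-N2 drops to a single bond. C1-C4 is drawn triple on the left and double on the right.

The calculation locates a saddle point for this step, in which the reacting atoms form a ring of five atoms. That saddle point and the minima on both sides were optimised at B3LYP-D3(BJ)/def2-SVP, in the gas phase. Every other level is a single point on those geometries. Two questions are open. How high is the barrier at the level of the geometry? And what do the other levels give for the same structures?

The level is B3LYP-D3(BJ)/def2-SVP in the gas phase, the energies are given in electronic energy and a barrier is counted from the separated molecules, unless something else is named. The step has a barrier of 13.2 kcal/mol in electronic energy above the separated molecules at B3LYP-D3(BJ)/def2-SVP in the gas phase. The opening single point yields a barrier of 17.6 kcal/mol in electronic energy above the separated molecules at B3LYP/6-31G(d)//B3LYP-D3(BJ)/def2-SVP in the gas phase. The second yields a barrier of 11.3 kcal/mol in electronic energy above the separated molecules at B3LYP-D3(BJ)/6-31G(d)//B3LYP-D3(BJ)/def2-SVP in the gas phase. The third comes to a barrier of 12.4 kcal/mol in electronic energy above the separated molecules at PBE0-D3(BJ)/def2-SVP//B3LYP-D3(BJ)/def2-SVP in the gas phase. The last comes to a barrier of 16.6 kcal/mol in electronic energy above the separated molecules at ωB97X-D/6-311+G(d,p)//B3LYP-D3(BJ)/def2-SVP in the gas phase.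

Now the other end of the path. Its starting value is a reaction energy of -54.8 kcal/mol in electronic energy between the separate, relaxed molecules of the two sides at B3LYP-D3(BJ)/def2-SVP in the gas phase. The single points, in the same order, begin with a reaction energy of -54.2 kcal/mol in electronic energy between the separate, relaxed molecules of the two sides at B3LYP/6-31G(d)//B3LYP-D3(BJ)/def2-SVP in the gas phase. Next comes a reaction energy of -59.7 kcal/mol in electronic energy between the separate, relaxed molecules of the two sides at B3LYP-D3(BJ)/6-31G(d)//B3LYP-D3(BJ)/def2-SVP in the gas phase. Then there is a reaction energy of -63.7 kcal/mol in electronic energy between the separate, relaxed molecules of the two sides at PBE0-D3(BJ)/def2-SVP//B3LYP-D3(BJ)/def2-SVP in the gas phase. The series closes with a reaction energy of -57.9 kcal/mol in electronic energy between the separate, relaxed molecules of the two sides at ωB97X-D/6-311+G(d,p)//B3LYP-D3(BJ)/def2-SVP in the gas phase.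

What remains is the distance of each barrier from that of the geometry's own level, taken in the same order. In electronic energy in the gas phase, the change from B3LYP-D3(BJ)/def2-SVP to B3LYP/6-31G(d)//B3LYP-D3(BJ)/def2-SVP raises the barrier, counted from the separated molecules, by 4.4 kcal/mol. Next, in electronic energy in the gas phase, the change from B3LYP-D3(BJ)/def2-SVP to B3LYP-D3(BJ)/6-31G(d)//B3LYP-D3(BJ)/def2-SVP lowers the barrier, counted from the separated molecules, by 1.9 kcal/mol. Then, in electronic energy in the gas phase, the change from B3LYP-D3(BJ)/def2-SVP to PBE0-D3(BJ)/def2-SVP//B3LYP-D3(BJ)/def2-SVP moves the barrier, counted from the separated molecules, by 0.8 kcal/mol: the two values count as about the same. Finally, in electronic energy in the gas phase, the change from B3LYP-D3(BJ)/def2-SVP to ωB97X-D/6-311+G(d,p)//B3LYP-D3(BJ)/def2-SVP raises the barrier, counted from the separated molecules, by 3.4 kcal/mol.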